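`CC(C)(C1CC1)[C:1]#[CH:3].C[BH:6]C>>CC(C)(C1CC1)/[CH:1]=[CH:3]/[B:6](C)C`

`CC(C)(F)[C:1]#[CH:3].C[BH:6]C>>CC(C)(F)/[CH:1]=[CH:3]/[B:6](C)C`

The pair shown is made of two reactions of a single class: from left to right as drawn, a hydroboration of an alkyne by a free monomeric borane, boron and hydrogen adding to one side over four centres each time.

Both reactions have the same borane on the left-hand side, in which B6 carries two methyl groups and the hydrogen H6. Its partner there is in each case an alkyne, with the triple bond C3-C1 and a hydrogen on the end carbon C3. The right-hand side of each reaction is one molecule, an alkene in which C3 bears the dimethylboryl group and C1 bears the former H6. That right-hand side has two bonds that the left-hand side lacks, C3-B6 and C1-H6. The bond B6-H6 is gone, and C3-C1 drops to a double bond. The one group that differs stands on the carbon bonded to C1, a carbon that also bears two methyl groups. In the cyclopropyl member it is a three-membered ring, attached through one of its ring carbons; in the fluoro member it is a fluorine atom. On both sides of each reaction the group stands on none of the atoms C1, C3, B6 and H6. It is one atom removed from C1 and two atoms removed from C3, and on the right-hand side two atoms removed from H6 and three from B6.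

Neither the kind of energy nor the level changes: each number is an electronic reaction energy at B3LYP-D3(BJ)/def2-SVP; both reaction energies are defined alike: the difference between the separate, relaxed molecules of the two sides, with the left-hand side subtracted; in the solvent model no structure is relaxed again: reactants and products stand as optimised in the gas phase; which member has the lower, that is the more negative, reaction energy is said only for differences above 1.0 kcal/mol.

The cyclopropyl member's reaction energy in the gas phase amounts to -53.0 kcal/mol, the fluoro member's to -57.5 kcal/mol; the two differ by 4.5 kcal/mol, with the fluoro member the lower.

In a conductor-like polarizable continuum model of acetonitrile the reaction energy of the cyclopropyl member is -51.2 kcal/mol and that of the fluoro member -55.7 kcal/mol; the difference comes to 4.5 kcal/mol, and the lower value belongs to the fluoro member.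

On paper, the fluoro member's reaction forwards and the cyclopropyl member's backwards add up to an exchange, whose energy is the fluoro member's reaction energy less the cyclopropyl member's.

Between the gas phase and the conductor-like model of acetonitrile the shifts in reaction energy are +1.8 kcal/mol for the cyclopropyl member, +1.8 kcal/mol for the fluoro member: the difference stays at -4.5 kcal/mol, the same to the tenth.

For 75 pairs from 50 reactions of the class, one reaction energy shifts by 2.0 kcal/mol and a pair's difference by 0.2 kcal/mol (median sizes); in eight pairs out of ten the difference changes by 0.5 kcal/mol at most; 50 pairs can be ranked in the gas phase, and in the conductor-like model of acetonitrile the ranking is unchanged in 48, reversed in none and lost, as too close, in 2; this pair was itself counted.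

On a further pair from this class, take the difference as it stands in the gas phase and use that value in the conductor-like model of acetonitrile: eight pairs out of ten stay within 0.5 kcal/mol; the lower member stays the lower in 48 of 50 pairs that can be ranked; the 0.2 kcal/mol of a difference compares with 2.0 kcal/mol for a reaction energy on its own: at least double; what is measured is the change of medium, not the error of the continuum model.

In this pair the difference is the same to the tenth at both settings, within the rule's 0.5 kcal/mol; the fluoro member stays the lower member, in the gas phase and in the conductor-like model of acetonitrile.

How often such an estimate holds was counted on some computed cases of the class; for further cases it may hold less often.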